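`C[S@:1](=O)[O:9][CH2:8][C:4](c1cccc([N+](=O)[O-])c1)=[CH2:7]>>C[S:1](=O)([CH2:7][C:4](c1cccc([N+](=O)[O-])c1)=[CH2:8])=[O:9]`

`C[Si](C)(C)[C:4](=[CH2:7])[CH2:8][O:9][S@@:1](C)=O>>C[Si](C)(C)[C:4]([CH2:7][S:1](C)(=O)=[O:9])=[CH2:8]`

The two reactions drawn here belong to one class: read from left to right, each is a [2,3] rearrangement of an allyl sulfinate to an allyl sulfone.

The 3-nitrophenyl member and the trimethylsilyl member share one reacting framework. Sulfur S1 carries a methyl group and a doubly bonded oxygen, and a single bond links it to O9. O9 is bonded to the methylene carbon C8, C8 is bonded to C4, and C4 is joined by a double bond to the terminal methylene carbon C7. In each reaction, the new bond C7-S1 forms and C8-O9 breaks. In the same step, C7-C4 drops to a single bond, C4-C8 rises to a double bond, and O9-S1 rises to a double bond. At the transition state, the reacting atoms form a ring of five atoms.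

The one group that is changed sits on C4, the atom next to both C7 and C8. It therefore stands beside the ends of the forming and breaking bonds, on neither end itself. In the 3-nitrophenyl member, it is a benzene ring joined to C4 through a ring carbon, with a nitro group meta to that link. In the trimethylsilyl member, it is a silicon atom joined to C4 and bearing three methyl groups.

Each product is an allyl sulfone. S1 bears the methyl group, two doubly bonded oxygens, one of them O9, and the methylene carbon C7. C7 is singly bonded to C4, and C8 is now the terminal methylene carbon, doubly bonded to C4.

Every barrier below is computed at B3LYP-D3(BJ)/def2-SVP in the gas phase; gaps of 1.0 kcal/mol or less are left uncalled; no structure is optimised anew for the other kind of energy: geometries and harmonic frequencies are those of B3LYP-D3(BJ)/def2-SVP; a barrier means, for both members, the height above the reactant at its lowest located minimum; a free energy here means 298.15 K and an ideal gas at 1 atm for every molecule.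

The 3-nitrophenyl member comes to a barrier of 36.5 kcal/mol in electronic energy, the trimethylsilyl member to one of 33.7 kcal/mol: the two lie 2.8 kcal/mol apart, and the trimethylsilyl member has the lower barrier.

In free energy one finds a barrier of 36.1 kcal/mol for the 3-nitrophenyl member and of 33.5 kcal/mol for the trimethylsilyl member; the trimethylsilyl member's is the lower by 2.6 kcal/mol.

Between electronic energy and free energy the two barriers move by -0.4 kcal/mol (the 3-nitrophenyl member) and -0.2 kcal/mol (the trimethylsilyl member); taken as the trimethylsilyl member's barrier less the 3-nitrophenyl member's, the gap is -2.8 kcal/mol in electronic energy and -2.6 kcal/mol in free energy, a move of 0.2 kcal/mol.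

Over 69 counted pairs, made of 54 reactions of this class, barriers move by 0.6 kcal/mol in the median, gaps by 0.7 kcal/mol, each taken without its sign; in eight of ten pairs the gap moves by 1.3 kcal/mol at most; 43 of the pairs have a gap that is called in electronic energy: in free energy the order is kept in 26 of these, turned round in none and too close to call in 17; this pair is one of those counted.

For a further pair of this class, the gap in free energy is usually found within 1.3 kcal/mol of the gap in electronic energy; a barrier's own median move, 0.6 kcal/mol, does not exceed a gap's 0.7 kcal/mol; these numbers leave aside how near the harmonic treatment comes to the truth.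

Here the gap moves by 0.2 kcal/mol, which is within the allowance of 1.3 kcal/mol; and the order stands: the lower barrier is the trimethylsilyl member's in electronic energy and in free energy.

How often such an estimate holds was counted on some computed cases of the class; for further cases it may hold less often.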